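At the reactant end of the path, before any bond has started to change, the two partners stand as drawn: `[CH:2]#[N+:3][S-:1].c1csc([CH:9]=[O:7])c1>>c1csc([C@H:9]2[S:1][N:3]=[CH:2][O:7]2)c1`.

As drawn, from left to right, this step is a 1,3-dipolar cycloaddition of a nitrile sulfide to a carbonyl group.

One partner is a nitrile sulfide, a chain of three heavy atoms. C2 carries one hydrogen and no other group, and a triple bond joins it to N3. N3 bears a formal positive charge and is joined by a single bond to S1, which bears a formal negative charge and has no other neighbour. The other partner is an aldehyde on a thiophene ring. Its carbon, C9, carries one hydrogen and the ring, and a double bond joins it to O7, which has no other neighbour. The ring is attached to C9 through the ring carbon next to the ring sulfur, and that ring holds four carbons and one sulfur, five atoms in all.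

Now the changes. Two bonds form: C2-O7 joins the carbon end of the chain to the carbonyl oxygen, and S1-C9 joins the sulfur end of the chain to the carbonyl carbon. The step as drawn pairs carbon with oxygen and sulfur with carbon. No bond breaks, as drawn: each pair of atoms bonded in the reactants is still bonded in the product. Two bonds change in order. O7-C9 drops to a single bond. C2-N3, drawn as a triple bond in the reactant, is drawn as a double bond in the product. The nitrogen-sulfur bond is drawn single on both sides, and the formal charges on N3 and S1 are gone from the product.

The product holds a new five-membered ring, read round as S1, N3, C2, O7, C9 and back to S1. In it, C2 keeps its one hydrogen and stands between N3 and O7. C9 has four different neighbours: S1, O7, its hydrogen and the thiophene ring, and the product is drawn with one configuration at that centre. The thiophene ring is unchanged as drawn, and its sulfur is an atom apart from S1. Of the reacting atoms, C9 alone carries a group other than hydrogen.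

A bond's progress is the share made of its change in Wiberg bond order from end to end of the path; the energies, electronic, in the gas phase, at B3LYP-D3(BJ)/def2-SVP, count from the complex of the two partners. 10.1 kcal/mol up to the saddle point, -22.6 kcal/mol from end to end of the path. The saddle point in numbers: C2-O7 1.89 Å (bond order 0.36) and S1-C9 2.72 Å (bond order 0.28). There the two forming bonds have come 32% of their way on the mean; in its class, 56 steps computed alike, the median is 32% and eight of ten lie between 29% and 34%: this step lies inside that span. Cut in two at their median reaction energy, -23.5 kcal/mol, these steps stand so: the more downhill half has its saddle points at a median of 31%, the other half at 32%: within a point of each other: in this class the two halves do not part; this step is of the less downhill half. Three classes, computed alike and ordered by their median reaction energies, each with that median and, behind it, the median of how far the bonds have come at its saddle points: 281 steps of the kind a 1,3-dipolar cycloaddition of a nitrile imine to an alkene: -56.1 kcal/mol, 23%; this step's own class, 56 steps: -23.5 kcal/mol, 32%; 344 steps of the kind a [1,7]-sigmatropic hydrogen shift: -0.8 kcal/mol, 50%. On a next step of this step's class allow for 3 points to either side of the class's median: eight of ten or more of its steps lie within that. With the geometries unchanged, a better level, ωB97M-V/def2-TZVP, gives this step a reaction energy of -31.8 kcal/mol. At ωB97M-V/def2-TZVP the median reaction energy for this step's class would be about -36 kcal/mol in place of -23.5 kcal/mol.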